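Question: what does the barrier mean for the addition of `[CH:3]#[N+:8][O-:5]` to `[CH2:2]=[C:1](CO)C(=O)OC`, and which values can be quoted for one and the same saddle point?

Read the structures as drawn. C1 of the alkene bears the methyl ester group and the hydroxymethyl group, while C2 is a plain methylene end. In the other partner C3 carries one hydrogen, N8 has the formal positive charge and O5 the negative one. C3-C2 forms and O5-C1 forms, so a ring of five atoms closes and C1 becomes a carbon with four non-hydrogen neighbours in `COC(=O)[C@]1(CO)CC=NO1`.

The forecaster reasoned that a small, linear partner closing an unstrained ring should meet little resistance. It thought that the two groups on C1 would make the approach of O5 harder, but that the ester should make up for this. For the reaction energy the forecaster argued that two pi bonds would be traded for two sigma bonds. It expected the new ring to be stable, and it thought that the quaternary centre and the lost conjugation of alkene and ester would take a little away.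

Now the convention: barriers are counted from the separated molecules; unless something else is named they are given in electronic energy, in the gas phase, at ωB97M-V/def2-TZVP//B3LYP-D3(BJ)/def2-SVP. Under it the saddle point stands at a barrier in electronic energy above the separated molecules at ωB97M-V/def2-TZVP//B3LYP-D3(BJ)/def2-SVP in the gas phase that comes to 11.6 kcal/mol. On the height of the climb, the blind forecast of 12.5 kcal/mol for the barrier in electronic energy above the separated molecules at ωB97M-V/def2-TZVP//B3LYP-D3(BJ)/def2-SVP in the gas phase was 0.9 kcal/mol too high, which counts as a hit. The product side lies at a reaction energy of -49.3 kcal/mol in electronic energy between the separate, relaxed molecules of the two sides at ωB97M-V/def2-TZVP//B3LYP-D3(BJ)/def2-SVP in the gas phase. The blind forecast of -41.0 kcal/mol for the reaction energy in electronic energy between the separate, relaxed molecules of the two sides at ωB97M-V/def2-TZVP//B3LYP-D3(BJ)/def2-SVP in the gas phase was 8.3 kcal/mol too high.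

The starting point of the count comes next. The two partners form a complex, and from it the calculation finds a barrier in electronic energy above the complex of the two partners at ωB97M-V/def2-TZVP//B3LYP-D3(BJ)/def2-SVP in the gas phase that comes to 17.3 kcal/mol. At the level of the geometry, counted from the complex of the two partners the barrier in electronic energy at B3LYP-D3(BJ)/def2-SVP in the gas phase is 8.5 kcal/mol higher than counted from the separated molecules. The depth of the complex is no sharp number here: in a double-zeta basis close partners borrow each other's basis functions, and that lowers both the complex and the transition state by a few kcal/mol against the separated molecules.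

Then the level of theory is varied while the geometries stay: on the geometries optimised at B3LYP-D3(BJ)/def2-SVP, the saddle point's and those of the minima on both sides, the barrier in electronic energy above the separated molecules in the gas phase comes to 6.2 kcal/mol at B3LYP-D3(BJ)/def2-SVP, 10.9 kcal/mol at B3LYP/6-31G(d), 9.3 kcal/mol at B3LYP-D3(BJ)/def2-TZVP, 13.2 kcal/mol at ωB97X-D/def2-TZVP and 11.6 kcal/mol at ωB97M-V/def2-TZVP. Against the geometry's own level, going from B3LYP-D3(BJ)/def2-SVP to B3LYP-D3(BJ)/def2-TZVP//B3LYP-D3(BJ)/def2-SVP, in electronic energy in the gas phase, raises the barrier, counted from the separated molecules, by 3.1 kcal/mol. With another functional, going from B3LYP-D3(BJ)/def2-SVP to ωB97X-D/def2-TZVP//B3LYP-D3(BJ)/def2-SVP, in electronic energy in the gas phase, raises the barrier, counted from the separated molecules, by 7.1 kcal/mol.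

The medium is the remaining setting. For acetonitrile, going from the gas phase to a conductor-like polarizable continuum model of acetonitrile at B3LYP-D3(BJ)/def2-SVP, in electronic energy, raises the barrier, counted from the separated molecules, by 1.2 kcal/mol, while going from the gas phase to the SMD (solvation model based on density) continuum model of acetonitrile at B3LYP-D3(BJ)/def2-SVP, in electronic energy, moves the barrier, counted from the separated molecules, by 0.4 kcal/mol, which counts as about the same. For toluene, going from the gas phase to the SMD (solvation model based on density) continuum model of toluene at B3LYP-D3(BJ)/def2-SVP, in electronic energy, moves the barrier, counted from the separated molecules, by 0.4 kcal/mol, which counts as about the same.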